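Notes to self on this ring closure. Start from the drawing: `[H]/[N:8]=[CH:7]/[N:3]=[C:9](/O)[C:6](C)=[CH2:1]`. The chain runs N8, C7, N3, C9, C6, C1. N8 is an imine nitrogen that carries one hydrogen, and C7 carries one hydrogen as well. C9 bears the hydroxyl group, C6 bears the methyl group, and C1 is the terminal methylene end. The product is `C[C:6]12[NH:8][CH:7]=[N:3][C:9]1(O)[CH2:1]2`. In it C6-N8 forms and closes a five-membered ring that holds both nitrogens. C9-C1 forms and closes a three-membered carbon ring that shares the bond between C6 and C9. On the way C6-C1 drops to a single bond, C7-N8 drops to a single bond, C9-N3 drops to a single bond, and C7-N3 rises to a double bond. The hydroxyl group and the methyl group end up on the two shared carbons.

What would one say from the structures alone? The forecaster reasoned that the fused small ring makes the product costly, so the transition state should look like the product and lie late. The forecaster thought the two closures unequal. It reasoned that the nitrogen closure onto C6 has an ordinary geometry and could be reached early. The closure to the three-membered ring was expected to become feasible only once C6 is pyramidal. The forecaster therefore expected C6-N8 to change before C9-C1, and it expected a path in two stages, with the second closure on the descent. From the lost conjugation and the cage that is built, the forecaster expected a very high barrier.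

Now the path itself, from the reactant end. Conventions before anything else: energies are given in electronic energy at B3LYP-D3(BJ)/def2-SVP in the gas phase, unless something else is named, and a barrier is counted from the minimum at the reactant end of the path. Also, the charges are IAO charges and the bond orders are of Wiberg's kind, in the IAO basis.

At a point on the climb, look at the two contacts that are to become bonds, nitrogen to C6 and methylene to C9: 24% into the stretch of the path in which the bonds change, the electronic energy at B3LYP-D3(BJ)/def2-SVP in the gas phase stands at 39.1 kcal/mol above the minimum at the reactant end of the path; C9-C1 is 2.25 Å long (bond order 0.09), C6-N8 is 1.97 Å long (0.26).

How high is the top? The path's summit corresponds to a barrier in electronic energy above the minimum at the reactant end of the path at B3LYP-D3(BJ)/def2-SVP in the gas phase that comes to 49.4 kcal/mol. Single points on the same geometries yield a barrier in electronic energy above the minimum at the reactant end of the path at ωB97M-V/def2-TZVP//B3LYP-D3(BJ)/def2-SVP in the gas phase that comes to 50.9 kcal/mol. On the height, the blind forecast of 45.0 kcal/mol for the barrier in electronic energy above the minimum at the reactant end of the path at B3LYP-D3(BJ)/def2-SVP in the gas phase was 4.4 kcal/mol too low.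

Where on the stretch does that summit sit? In the calculation, the transition state lies at 43% of the stretch of the path in which the bonds change. The blind forecast that the transition state would be late does not hold: judged by how far the bond changes have come, the transition state is central.

Next, go past the summit and check the same two bonds again, with an eye on the carbon ring: 75% into the stretch of the path in which the bonds change, the electronic energy at B3LYP-D3(BJ)/def2-SVP in the gas phase stands at 30.9 kcal/mol above the minimum at the reactant end of the path; C9-C1 is 1.96 Å long (bond order 0.71), C6-N8 is 1.49 Å long (0.95).

Does the descent show a separate second event? Regarding the profile, the blind forecast that the path would run in two stages does not hold: the path has a single stage.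

Which of the two closures goes first? At the top, C6-N8 is further along than C9-C1 at the transition state. Along the stretch, C6-N8 reaches half of its change at 38% of the stretch of the path in which the bonds change, while C9-C1 reaches half of its change at 51% of that stretch. As to the sequence, the blind forecast that C6-N8 would change before C9-C1 along the path has the numbers leaning for it: they put C6-N8 ahead, though not by enough on every measure for a firm call.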